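All the forecaster could see were the drawn structures, the bonds that change, and the level and medium named for the job; it saw no number of the calculation. For a synthetic chemist that is the familiar position of looking at a scheme before running anything. The reaction as drawn is `[c:5]1([O-:1])c(c2c(cco2)c(OCC)c1C(C)=O)OCC.c1(ccc(F)cc1)[CH2:7][Br:2]>>o1ccc2c1c(OCC)[c:5]([O:1][CH2:7]c1ccc(cc1)F)c(c2OCC)C(C)=O.[Br-:2]`. In the substrate, the ring carbon C5 carries O1 with its negative charge, and the two ring carbons beside C5 carry an acetyl group and an ethoxy group. In the fluorobenzyl bromide, C7 is a methylene carbon between the fluorinated ring and Br2. O1-C7 forms and C7-Br2 breaks.

In kind, the step is an SN2 attack on an alkyl halide by an aryloxide.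

The forecaster pictured O1 attacking C7 from the back with bromide leaving on the opposite side. The forecaster expected a real barrier to remain even with the two partners held together by attraction. The forecaster judged O1 a weak nucleophile because its charge should spread into the ring and above all into the neighbouring acetyl group. It reasoned that this should reduce both reactivity and driving force, while bromide should remain a good leaving group. The forecaster thought that contacts holding the partners together would have to loosen, which should add a little to the barrier. The forecaster reasoned that the benzylic carbon should be a favourable centre because the ring should stabilise it as it flattens. The forecaster concluded that these factors would balance, and it guessed a figure for the barrier. The forecaster reasoned that a weak nucleophile and a limited driving force should give a fairly central transition state. The forecaster expected C7-Br2 to be stretched beyond its normal length and O1-C7 to be well longer than a finished ether bond, and it guessed a value for each.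

The coordinates and energies are those of the neural network potential OrbMol v2. Gas-phase electronic energy is meant, counted from the two partners' complex, unless noted. The step faces a 13.6 kcal/mol barrier. The blind forecast of 13.0 kcal/mol for the barrier lies 0.6 kcal/mol under the calculated value. The path was followed from a single initial conformer.

Now for the atoms around C7. The saddle point shows an angle O1-C7-Br2 of 164° in the transition state. GFN2-xTB provided charges and Wiberg bond orders. The same structure has an O1-C7 bond order of 0.29 at the saddle point, a C7-Br2 bond order of 0.46 and a C5-O1 bond order of 1.31.

On the oxygen side, the ether in the product has O1-C7 of length 1.46 Å at the product end of the path, and the saddle point has O1-C7 of length 2.06 Å in the transition structure. The forecast of 2.02 Å for O1-C7 is 0.04 Å shorter than the calculated value.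

On the bromine side, the reactant has a C7-Br2 length of 1.99 Å at the start of the path, and the saddle point has a C7-Br2 distance of 2.51 Å in the transition structure. The guess of 2.38 Å for C7-Br2 is 0.13 Å shorter than the calculated value. The potential imitates ωB97M-V/def2-TZVPD.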